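Two bonds have to break in `O=[C:7]1[C@@H:4]2[C@@H](Cc3ccccc3)C[C@@H:3]([CH:2]=[CH:8]2)[O:6]1>>O=[C:7]=[O:6].c1ccc(C[C@H]2C[CH:3]=[CH:2][CH:8]=[CH:4]2)cc1`: C4-C7 and C3-O6. The drawing holds these two breaks and forms nothing between atoms that stood apart.

As drawn, from left to right, this step is a retro-Diels-Alder loss of carbon dioxide from the bicyclic adduct of a 2-pyrone and an alkene.

What do the two ends look like? The reactant is one molecule. A carbon ring of six atoms carries a benzyl group, and a bridge of two atoms spans that ring. The bridge atoms are O6 and C7, and C7 also bears a carbonyl oxygen. C3 holds the oxygen end of the bridge, C4 holds its carbon end, and the benzyl group stands on the ring carbon next to C4. The one double bond of the ring lies between C2 and C8.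

What becomes of these atoms on the right of the arrow? O6-C7 rises to a double bond, and the bridge leaves as carbon dioxide. In the ring, C4-C8 rises to a double bond, C2-C3 rises to a double bond, and C8-C2 drops to a single bond.

How high is the saddle point between these two ends? From which point is that height counted? And how far does it move when the same structures go to other levels of theory?

For all the energies that come now, energies are given in electronic energy at ωB97M-V/def2-TZVP//B3LYP-D3(BJ)/def2-SVP in the gas phase and a barrier is counted from the reactant at its lowest located minimum, unless something else is named. The calculation assigns the step a barrier of 38.4 kcal/mol above the reactant at its lowest located minimum, in electronic energy at ωB97M-V/def2-TZVP//B3LYP-D3(BJ)/def2-SVP in the gas phase.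

The left of the arrow holds one molecule, and its lowest minimum is the zero of that number. The minimum at the reactant end of the path is a starting point of its own. From there, the computed step has a barrier of 36.9 kcal/mol above the minimum at the reactant end of the path, in electronic energy at ωB97M-V/def2-TZVP//B3LYP-D3(BJ)/def2-SVP in the gas phase.

Now the same structures at other levels of theory. One set of structures, the saddle point and the minima on both sides as optimised at B3LYP-D3(BJ)/def2-SVP, gives a barrier in electronic energy above the reactant at its lowest located minimum in the gas phase of 31.2 kcal/mol at B3LYP-D3(BJ)/def2-SVP, 30.5 kcal/mol at B3LYP-D3(BJ)/6-31G(d), 28.9 kcal/mol at B3LYP-D3(BJ)/def2-TZVP and 38.4 kcal/mol at ωB97M-V/def2-TZVP.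

How far do two of these values stand from the value of the geometries' own method? With B3LYP-D3(BJ)/def2-SVP as the reference, B3LYP-D3(BJ)/6-31G(d)//B3LYP-D3(BJ)/def2-SVP moves the barrier, counted from the reactant at its lowest located minimum, by no more than 0.7 kcal/mol, in electronic energy in the gas phase: the two values count as about the same. The second comparison runs the same way: with B3LYP-D3(BJ)/def2-SVP as the reference, B3LYP-D3(BJ)/def2-TZVP//B3LYP-D3(BJ)/def2-SVP gives a barrier, counted from the reactant at its lowest located minimum, that is 2.3 kcal/mol lower, in electronic energy in the gas phase.

Where does the step lead? The path ends with a -5.0 kcal/mol reaction energy between the minima at the two ends of the path, in electronic energy at ωB97M-V/def2-TZVP//B3LYP-D3(BJ)/def2-SVP in the gas phase. The geometries' own method has a -8.2 kcal/mol reaction energy between the minima at the two ends of the path, in electronic energy at B3LYP-D3(BJ)/def2-SVP in the gas phase.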